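In `CCOc1cccc[c:2]1[O:9]/[CH:5]=[N:3]/C>>CCOc1cccc[c:2]1[N:3](C)[CH:5]=[O:9]`, the bond that has to be made is C2-N3 and the bond that has to be broken is C2-O9.

The step drawn here, read from left to right, is a Chapman rearrangement.

What is the starting molecule? It is an aryl formimidate. A benzene ring carries O9 on its carbon C2, and O9 is joined to C5. C5 bears one hydrogen and a double bond to N3, and N3 carries a methyl group. Read outward from the ring, the reacting atoms run C2, O9, C5, N3, with two atoms between C2 and N3.

What sits beside the reacting atoms? The ring carbon next to C2 carries an ethoxy group, joined through its own oxygen, an atom distinct from O9. The other four ring carbons each bear a hydrogen. The bonds of the ethoxy group and of the methyl group stand outside the list of those that change.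

Is anything gained or lost? Reactant and product hold the same atoms, with one molecule on each side.

What becomes of the link between C5 and its neighbours? O9-C5 rises to a double bond, and C5-N3 drops to a single bond.

What is new in the product? It is a formamide. N3 now bears the benzene ring through C2, the methyl group and C5, while C5 keeps its hydrogen and O9 is bonded to C5 alone.

Both barriers are electronic energies in the gas phase, counted from the reactant at its lowest located minimum, on geometries from B3LYP-D3(BJ)/def2-SVP.

From M06-2X/def2-TZVP to ωB97M-V/def2-TZVP this step's barrier goes from 50.6 kcal/mol to 47.6 kcal/mol: by -3.0 kcal/mol. For that change the class's median is -3.0 kcal/mol over 102 steps computed alike; eight of ten lie between -3.7 kcal/mol and -2.7 kcal/mol; this step lies inside that span. The barrier at M06-2X/def2-TZVP with the class's median added came within 0.7 kcal/mol of the barrier at ωB97M-V/def2-TZVP in eight of ten or more of these steps: allow for as much on a next step of the class. On this step itself 50.6 kcal/mol with the median added gives 47.6 kcal/mol, 0.0 kcal/mol from the 47.6 kcal/mol at ωB97M-V/def2-TZVP: within that allowance.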